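For the step `CO[C:1]#[CH:5].C1CO[BH:2]O1>>CO/[CH:1]=[CH:5]/[B:2]1OCCO1`, which bonds change, and what barrier does the calculation give for it? C5-B2 and C1-H2 have to be made, and B2-H2 has to be broken. As drawn, from left to right, this step is a hydroboration of an alkyne by a free monomeric borane, boron and hydrogen adding to one side over four centres. The alkyne is methoxyacetylene, `[CH:5]#[C:1]OC`: C1 carries the methoxy oxygen, C5 carries a hydrogen, and the two carbons are joined by a triple bond. The borane is `[BH:2]1OCCO1`, a five-membered ring of B2, two oxygens and two methylene carbons, with H2 as the one substituent outside the ring on B2. In the product `CO/[CH:1]=[CH:5]/[B:2]1OCCO1`, C1-C5 is a double bond; C1 bears the methoxy oxygen and the former H2, C5 bears its hydrogen and the boron ring, and the methoxy group and boron stand on opposite sides of that double bond. The geometries come from B3LYP-D3(BJ)/def2-SVP; the barriers, electronic energies in the gas phase, count from the separated molecules. This step's barrier reads 24.0 kcal/mol at B3LYP-D3(BJ)/def2-SVP and 25.5 kcal/mol at ωB97M-V/def2-TZVP, a move by +1.5 kcal/mol. In its class the 126 steps computed alike have a median move of +2.0 kcal/mol; between +1.1 kcal/mol and +3.4 kcal/mol fall eight of ten moves: this step lies inside that span. Take the barrier at B3LYP-D3(BJ)/def2-SVP of a next step computed alike and add the median of its class; the barrier at ωB97M-V/def2-TZVP should lie within 1.4 kcal/mol of that: eight of ten or more of the counted steps lay inside. Taken as it is, this step's barrier at B3LYP-D3(BJ)/def2-SVP misses the one at ωB97M-V/def2-TZVP by 1.5 kcal/mol; the median puts the sum at 26.0 kcal/mol, a distance of 0.5 kcal/mol: within the allowance. This step is itself among the 126 steps counted.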